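`CC(=O)OC[C:1]1=[CH:4][C@H:3](C)[S:5](=O)(=O)[CH2:7]1>>CC(=O)OC[C:1](/[CH:4]=[CH:3]/C)=[CH2:7].O=[S:5]=O`

`C[C@@H:3]1[CH:4]=[C:1](Br)[CH2:7][S:5]1(=O)=O>>C/[CH:3]=[CH:4]/[C:1](Br)=[CH2:7].O=[S:5]=O`

As drawn, from left to right, either reaction is a cheletropic loss of sulfur dioxide from a 3-sulfolene to a diene.

Same in both: a five-membered ring of C1, C4, C3, S5 and C7, with a double bond between C1 and C4 and two oxo oxygens on the sulfur S5. C3 is a stereocentre carrying a methyl group and a hydrogen; C7 is a ring methylene. For the acetoxymethyl member and the bromo member alike, C3-S5 breaks and C7-S5 breaks, and no bond forms between atoms that start out unbonded. Within the carbon skeleton, C3-C4 rises to a double bond, C1-C7 rises to a double bond and C4-C1 drops to a single bond.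

The one change is the group on C1. The acetoxymethyl member has a methylene carbon there, tied through an oxygen to an acetyl group; the bromo member has a bromine atom straight on C1. C1 has no bond to sulfur: it is next to C7, one of the two carbons that give up a bond to S5, and it is also an end of C4-C1.

Products: sulfur dioxide, holding S5 and its two oxygens, and an open-chain diene with C7 as its terminal methylene, the group on C1, and the methyl on C3, drawn trans across C3-C4.

The geometries come from B3LYP-D3(BJ)/def2-SVP for both levels; the two barriers have the same kind of zero: the reactant at its lowest located minimum; a gap is called only where it is larger than 1.0 kcal/mol; the numbers compared are electronic energies in the gas phase.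

The acetoxymethyl member's barrier stands at 16.2 kcal/mol and the bromo member's at 19.4 kcal/mol at B3LYP-D3(BJ)/def2-SVP; between the two lies a gap of 3.2 kcal/mol, the acetoxymethyl member being the lower.

The barriers at B3LYP-D3(BJ)/def2-TZVP are 22.2 kcal/mol for the acetoxymethyl member and 23.4 kcal/mol for the bromo member, a gap of 1.2 kcal/mol with the acetoxymethyl member as the lower.

Between B3LYP-D3(BJ)/def2-SVP and B3LYP-D3(BJ)/def2-TZVP the two barriers move by +6.0 kcal/mol (the acetoxymethyl member) and +4.0 kcal/mol (the bromo member); with its sign, as the bromo member's barrier less the acetoxymethyl member's, the gap reads +3.2 kcal/mol and then +1.2 kcal/mol: a move of 2.0 kcal/mol.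

Across 397 counted pairs of 293 reactions in this class, the median size of a barrier's move is 5.1 kcal/mol, that of a gap's move 0.5 kcal/mol; 1.2 kcal/mol or less is the move of eight gaps in ten; the order that is called at B3LYP-D3(BJ)/def2-SVP, in 225 pairs, stands at B3LYP-D3(BJ)/def2-TZVP in 183, is turned round in none and is too close to call in 42; the count takes in this pair too.

If a further pair of this class is in question, carry the gap over from B3LYP-D3(BJ)/def2-SVP to B3LYP-D3(BJ)/def2-TZVP unchanged and allow 1.2 kcal/mol, which covers eight cases of ten; the barriers themselves move at least twice as far: 5.1 kcal/mol in the median against 0.5 kcal/mol; how true either level is lies outside these numbers.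

Here the gap moves by 2.0 kcal/mol, which is beyond the allowance of 1.2 kcal/mol; and the order stands: the lower barrier is the acetoxymethyl member's at B3LYP-D3(BJ)/def2-SVP and at B3LYP-D3(BJ)/def2-TZVP.

How often such an estimate holds was counted on some computed cases of the class; for further cases it may hold less often.

With the geometries unchanged, a better level, ωB97M-V/def2-TZVP, gives barriers of 30.7 kcal/mol for the acetoxymethyl member and 32.6 kcal/mol for the bromo member.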